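Start with what sits on the reacting atoms. In `CC(C)/[CH:2]=[S+:4]/[O-:1]` the carbon C2 carries an isopropyl group and one hydrogen, and it is double-bonded to S4, which holds O1 with a formal negative charge. In `C[C:3](C)=[CH:9]C(F)(F)F` the alkene carbon C3 carries two methyl groups, and its partner C9 carries one hydrogen and the trifluoromethyl group. The reaction as drawn is `CC(C)/[CH:2]=[S+:4]/[O-:1].C[C:3](C)=[CH:9]C(F)(F)F>>CC(C)[C@H:2]1[S:4][O:1][C:3](C)(C)[C@@H:9]1C(F)(F)F`.

The step drawn here, read from left to right, is a 1,3-dipolar cycloaddition of a sulfine (a thiocarbonyl oxide) to an alkene.

C2-C9 and O1-C3 are the new bonds. C2-S4 drops to a single bond, and so does C9-C3. The product is a ring of five atoms: C2, S4, O1, C3 and C9. The transition state here is exo.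

The forecaster reasoned that sulfines would be moderately reactive dipoles. The forecaster expected the C2-C9 bond to pay for joining a carbon with an isopropyl group to a carbon with a trifluoromethyl group. It expected the O1-C3 bond to pay as well for landing on a carbon that would end up quaternary. The forecaster thought the electron-poor alkene would help by lowering the gap to the sulfine. For the overall energy, the forecaster reasoned that trading two pi bonds for two sigma bonds would pay off. It expected the weak sulfur-oxygen link and the lost delocalisation of the sulfine's charge to take some of that back. The forecaster concluded that the step would run clearly downhill, though less so than cycloadditions building rings of carbon, nitrogen and oxygen alone.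

Now the height of the climb. What follows is electronic energy at ωB97M-V/def2-TZVP on geometries from B3LYP-D3(BJ)/def2-SVP in the gas phase wherever nothing else is named, with each barrier counted from the separated molecules. For this saddle point the calculation gives a 16.1 kcal/mol barrier in electronic energy above the separated molecules at ωB97M-V/def2-TZVP//B3LYP-D3(BJ)/def2-SVP in the gas phase. On the height of that climb, the blind forecast of 19.0 kcal/mol for the barrier in electronic energy above the separated molecules at ωB97M-V/def2-TZVP//B3LYP-D3(BJ)/def2-SVP in the gas phase came out 2.9 kcal/mol too high.

The same saddle point also carries a 22.1 kcal/mol barrier in electronic energy above the complex of the two partners at ωB97M-V/def2-TZVP//B3LYP-D3(BJ)/def2-SVP in the gas phase. Counted from the complex of the two partners the barrier in electronic energy at B3LYP-D3(BJ)/def2-SVP in the gas phase is 11.4 kcal/mol higher than counted from the separated molecules. The depth of the complex is no sharp number here: in a double-zeta basis close partners borrow each other's basis functions, and that lowers both the complex and the transition state by a few kcal/mol against the separated molecules.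

Now keep the geometries and change the method: on the geometries optimised at B3LYP-D3(BJ)/def2-SVP, the saddle point's and those of the minima on both sides, the barrier in electronic energy above the separated molecules in the gas phase comes to 3.7 kcal/mol at B3LYP-D3(BJ)/def2-SVP, 4.0 kcal/mol at PBE0-D3(BJ)/def2-SVP, 9.1 kcal/mol at ωB97X-D/def2-SVP, 20.0 kcal/mol at ωB97X-D/def2-TZVP and 16.1 kcal/mol at ωB97M-V/def2-TZVP. Taken one at a time, going from B3LYP-D3(BJ)/def2-SVP to PBE0-D3(BJ)/def2-SVP//B3LYP-D3(BJ)/def2-SVP, in electronic energy in the gas phase, moves the barrier, counted from the separated molecules, by 0.3 kcal/mol, which counts as about the same. Next, going from B3LYP-D3(BJ)/def2-SVP to ωB97X-D/def2-SVP//B3LYP-D3(BJ)/def2-SVP, in electronic energy in the gas phase, raises the barrier, counted from the separated molecules, by 5.3 kcal/mol. Then, for the same structures, going from B3LYP-D3(BJ)/def2-SVP to ωB97X-D/def2-TZVP//B3LYP-D3(BJ)/def2-SVP, in electronic energy in the gas phase, raises the barrier, counted from the separated molecules, by 16.2 kcal/mol.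

Solvent comes last. For the first solvent, going from the gas phase to a conductor-like polarizable continuum model of toluene at B3LYP-D3(BJ)/def2-SVP, in electronic energy, raises the barrier, counted from the separated molecules, by 1.8 kcal/mol, and going from the gas phase to the SMD (solvation model based on density) continuum model of toluene at B3LYP-D3(BJ)/def2-SVP, in electronic energy, raises the barrier, counted from the separated molecules, by 2.6 kcal/mol. With the second solvent, going from the gas phase to a conductor-like polarizable continuum model of acetonitrile at B3LYP-D3(BJ)/def2-SVP, in electronic energy, raises the barrier, counted from the separated molecules, by 3.4 kcal/mol, and going from the gas phase to the SMD (solvation model based on density) continuum model of acetonitrile at B3LYP-D3(BJ)/def2-SVP, in electronic energy, raises the barrier, counted from the separated molecules, by 3.5 kcal/mol.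

Where does the step lead? The calculation finds a reaction energy of -34.4 kcal/mol in electronic energy between the minima at the two ends of the path at B3LYP-D3(BJ)/def2-SVP in the gas phase. It also has a reaction energy of -30.4 kcal/mol in electronic energy between the minima at the two ends of the path at ωB97M-V/def2-TZVP//B3LYP-D3(BJ)/def2-SVP in the gas phase. The step carries a reaction energy of -38.9 kcal/mol in electronic energy between the separate, relaxed molecules of the two sides at ωB97M-V/def2-TZVP//B3LYP-D3(BJ)/def2-SVP in the gas phase. The blind forecast of -30.0 kcal/mol for the reaction energy in electronic energy between the separate, relaxed molecules of the two sides at ωB97M-V/def2-TZVP//B3LYP-D3(BJ)/def2-SVP in the gas phase came out 8.9 kcal/mol too high.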